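Start with the groups on the reacting atoms in `CC(=O)[C:3]([CH:9]=[CH2:4])=[CH2:6].CC/[CH:1]=[N:7]/C>>CC[C@@H:1]1[CH2:6][C:3](C(C)=O)=[CH:9][CH2:4][N:7]1C`. C3 carries an acetyl group, with the methylene end C6 on one side and C9 on the other. C9 is double bonded to the methylene end C4. On the other partner, the imine carbon C1 carries an ethyl group and the nitrogen N7 carries a methyl group. Two bonds form, C6-C1 and C4-N7, and the product has a six-membered ring with N7 in it. C1-N7, C6-C3 and C9-C4 each drop to a single bond, and C3-C9 rises to a double bond.

As drawn, from left to right, this step is a hetero-Diels-Alder reaction of a diene with a heterodienophile.

The forecaster reasoned that the acetyl group on C3 would pull electron density from the diene, so the diene would be no strong donor. The forecaster judged the imine a weak acceptor, whose nitrogen lone pair would not help. The forecaster concluded that the electronic match between the partners would be poor. The barrier should therefore stand above that of a plain hydrocarbon case with one withdrawing group. Bringing the diene into its planar cisoid shape should cost energy as well.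

For the reaction energy, the forecaster reasoned that two pi bonds would become two sigma bonds, and that one carbon-carbon pi bond would stay conjugated with the acetyl group. The forecaster expected the step to run downhill. A somewhat weaker new carbon-nitrogen sigma bond should temper the gain. The loss of some conjugation in the diene should temper it as well.

For what follows, energies are given in electronic energy at ωB97M-V/def2-TZVP//B3LYP-D3(BJ)/def2-SVP in the gas phase and a barrier is counted from the separated molecules, unless something else is named. The calculation gives the step a barrier of 20.6 kcal/mol at ωB97M-V/def2-TZVP//B3LYP-D3(BJ)/def2-SVP in the gas phase, in electronic energy, above the separated molecules. The blind forecast of 27.0 kcal/mol for the barrier in electronic energy above the separated molecules at ωB97M-V/def2-TZVP//B3LYP-D3(BJ)/def2-SVP in the gas phase turned out 6.4 kcal/mol too high.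

Zero-point energy is the vibrational energy that a molecule keeps even at absolute zero. With that term included, the saddle point stands at a barrier of 22.7 kcal/mol at ωB97M-V/def2-TZVP//B3LYP-D3(BJ)/def2-SVP in the gas phase, in electronic energy with zero-point energy, above the separated molecules. The next kind of energy brings a barrier of 21.8 kcal/mol at ωB97M-V/def2-TZVP//B3LYP-D3(BJ)/def2-SVP in the gas phase, in enthalpy, above the separated molecules. Then comes a barrier of 36.3 kcal/mol at ωB97M-V/def2-TZVP//B3LYP-D3(BJ)/def2-SVP in the gas phase, in free energy (harmonic, 1 atm), above the separated molecules. The treatment of low modes gives a barrier of 36.7 kcal/mol at ωB97M-V/def2-TZVP//B3LYP-D3(BJ)/def2-SVP in the gas phase, in free energy (low modes after Grimme, 1 atm), above the separated molecules. A change of standard state brings a barrier of 34.4 kcal/mol at ωB97M-V/def2-TZVP//B3LYP-D3(BJ)/def2-SVP in the gas phase, in free energy (harmonic, 1 M), above the separated molecules. The same change with the treatment of low modes brings a barrier of 34.8 kcal/mol at ωB97M-V/def2-TZVP//B3LYP-D3(BJ)/def2-SVP in the gas phase, in free energy (low modes after Grimme, 1 M), above the separated molecules.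

The path ends with a reaction energy of -29.3 kcal/mol at ωB97M-V/def2-TZVP//B3LYP-D3(BJ)/def2-SVP in the gas phase, in electronic energy, between the minima at the two ends of the path. The geometry method gives a reaction energy of -29.0 kcal/mol at B3LYP-D3(BJ)/def2-SVP in the gas phase, in electronic energy, between the minima at the two ends of the path. The two sides show a reaction energy of -37.5 kcal/mol at ωB97M-V/def2-TZVP//B3LYP-D3(BJ)/def2-SVP in the gas phase, in electronic energy, between the separate, relaxed molecules of the two sides. The blind forecast of -30.0 kcal/mol for the reaction energy in electronic energy between the separate, relaxed molecules of the two sides at ωB97M-V/def2-TZVP//B3LYP-D3(BJ)/def2-SVP in the gas phase turned out 7.5 kcal/mol too high.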